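Notes to self on one fork with two possible ring closures. Start from the drawings. In `O=[C:8]=[C:7](F)F`, C8 carries the oxygen, C7 carries both fluorines, and C7 and C8 are joined by a double bond. In `CC[C:5]#[CH:6]`, C5 carries the ethyl group, C6 carries a hydrogen, and a triple bond joins them. Each molecule brings two reacting carbons, and they can pair up in two ways.

Pairing one joins the substituted carbon to the carbonyl carbon: `O=[C:8]=[C:7](F)F.CC[C:5]#[CH:6]>>CC[C:5]1=[CH:6][C:7](F)(F)[C:8]1=O`. Here C8-C5 forms and C7-C6 forms, giving `CCC1=CC(F)(F)C1=O`, where the ring carbon carrying the ethyl group sits next to the carbonyl carbon.

Pairing two joins the unsubstituted carbon to the carbonyl carbon: `O=[C:8]=[C:7](F)F.CC[C:5]#[CH:6]>>CC[C:5]1=[CH:6][C:8](=O)[C:7]1(F)F`. Here C8-C6 forms and C7-C5 forms, giving `CCC1=CC(=O)C1(F)F`, where the ring carbon carrying the ethyl group sits next to the carbon with the fluorines instead.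

Each product as drawn holds a four-membered carbon ring. On both paths C7-C8 drops to a single bond and C5-C6 drops to a double bond.

What is open? How far has each new bond come at the transition state? How high is each barrier? Do the two products differ in energy? Where do the two transition states differ?

Before tracking any bonds, the convention: bond orders are Wiberg bond orders in the IAO basis and charges are IAO charges, at B3LYP-D3(BJ)/def2-SVP.

Take the substituted path to its transition state. Here C8-C5 has made 37% of its change in bond order at the transition state of the substituted carbon to carbonyl carbon path, and C7-C6 has made 11% of its change in bond order.

Now the same two bonds' counterparts on the other path. There C8-C6 has made 34% of its change in bond order at the transition state of the unsubstituted carbon to carbonyl carbon path, and C7-C5 has made 8% of its change in bond order.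

Next, the heights of these two saddle points. What follows is electronic energy at ωB97M-V/def2-TZVP on geometries from B3LYP-D3(BJ)/def2-SVP in the gas phase, with each barrier counted from the separated molecules, wherever nothing else is named. In the calculation, from the unsubstituted carbon to carbonyl carbon path to the substituted carbon to carbonyl carbon path the barrier in electronic energy above the separated molecules at ωB97M-V/def2-TZVP//B3LYP-D3(BJ)/def2-SVP in the gas phase goes up by 2.0 kcal/mol, from 5.7 kcal/mol to 7.7 kcal/mol. On these energies, the unsubstituted carbon to carbonyl carbon path is favoured over the substituted carbon to carbonyl carbon path, of the paths computed.

How do the two products compare in energy? The reaction energy in electronic energy between the separate, relaxed molecules of the two sides at ωB97M-V/def2-TZVP//B3LYP-D3(BJ)/def2-SVP in the gas phase on the unsubstituted carbon to carbonyl carbon path, -73.8 kcal/mol, and that on the substituted carbon to carbonyl carbon path, -73.2 kcal/mol, are about the same.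

Now the transition states, one question at a time. Where do they sit along the paths? The transition state is early in both paths.

Which of each path's two new bonds has come further? On the substituted path, C8-C5 is further along than C7-C6 at the transition state of the substituted carbon to carbonyl carbon path. On the other path, C8-C6 is further along than C7-C5 at the transition state of the unsubstituted carbon to carbonyl carbon path.

What about the charges on the four reacting carbons? Start with C7, the carbon with the fluorines: the charge on C7 at the transition state of the substituted carbon to carbonyl carbon path, 0.39 e, is more positive than that at the transition state of the unsubstituted carbon to carbonyl carbon path, 0.36 e. Then the carbonyl carbon C8: the charge on C8 at the transition state of the unsubstituted carbon to carbonyl carbon path, 0.27 e, and that at the transition state of the substituted carbon to carbonyl carbon path, 0.26 e, are about the same. On the ethyl-bearing C5, the substituted path has 0.04 e on C5 at the transition state of the substituted carbon to carbonyl carbon path, and the unsubstituted path has 0.08 e on C5 at the transition state of the unsubstituted carbon to carbonyl carbon path. On the hydrogen-bearing C6, the substituted path has -0.14 e on C6 at the transition state of the substituted carbon to carbonyl carbon path, and the unsubstituted path has -0.19 e on C6 at the transition state of the unsubstituted carbon to carbonyl carbon path.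

For my later self, a second pair of barriers belongs beside these, and the barrier in electronic energy above the separated molecules at B3LYP-D3(BJ)/def2-SVP in the gas phase on the unsubstituted carbon to carbonyl carbon path, 1.1 kcal/mol, is lower than that on the substituted carbon to carbonyl carbon path, 3.3 kcal/mol.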